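Let us begin at the board with what the forecaster could see: the structures, the two bonds that change, and the question asked, with no number from the calculation in view. We write the reaction as drawn: `[C@H]1([C@@H](CCCC1)O)[N:8]1CCC(CC1)n1c(nc2c1cccc2)O.[Br:1][CH2:6]C=C>>C=C[CH2:6][N@+:8]1([C@H]2CCCC[C@H]2O)CC[C@@H](n2c(O)nc3ccccc32)CC1.[Br-:1]`

In kind, the step is a substitution of halide by a tertiary amine.

Let us read the structures slowly. N8 is the nitrogen of a piperidine ring, and it also bears a cyclohexane ring with a hydroxyl group on the neighbouring carbon. C6 carries Br1 and stands next to the vinyl group. N8-C6 forms and C6-Br1 breaks. On the product side we have a quaternary ammonium cation and a bromide anion.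

Now we follow the forecaster's thinking. The forecaster pictured a single backside attack of N8 on C6 with bromide leaving. It reasoned that the neighbouring vinyl group should lower the barrier. The forecaster argued that the substituents on N8 should make the approach harder and push the barrier up. The forecaster thought that the hydroxyl group should ease the departure of bromide and offset part of that penalty. It reasoned that joining two molecules into one should add a free-energy cost on top of the electronic barrier. For the geometry, it expected C6-Br1 to be stretched beyond its normal value because bromide would have to depart in part. It expected N8-C6 to remain longer than a finished bond.

Now we turn to the calculation.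

OrbMol v2 (a neural network potential) yielded both energies and geometries. The zero is the isolated molecules, with gas-phase free energy (low modes after Grimme, 298 K, 1 atm), unless said otherwise.

For the height of the climb, the computation shows a barrier of 40.9 kcal/mol. The blind guess of 25.0 kcal/mol for the barrier came out 15.9 kcal/mol too low. The barrier is that of one starting conformer.

Next we look at the atoms around C6. GFN2-xTB gave charges and Wiberg bond orders. We note an N8-C6 bond order of 0.39 at the saddle point and a C6-Br1 bond order of 0.40. The three reacting atoms stand with N8-C6-Br1 at 159° in the transition state.

Two distances remain for the board. We write C6-Br1 measuring 1.96 Å in the path's first minimum beside C6-Br1 at 2.64 Å at the saddle for the carbon-bromine bond. The forecast of 2.45 Å for C6-Br1 turned out 0.19 Å too short.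

For the nitrogen-carbon bond the board carries an N8-C6 length of 1.52 Å in the path's last minimum and N8-C6 measuring 1.96 Å in the transition state. The forecast of 2.05 Å for N8-C6 lay 0.09 Å too long. The potential was fitted to ωB97M-V in def2-TZVPD.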